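`C[Si](C)(C)[N:8]=[N+:7]=[N-:1].C/[CH:2]=[CH:5]/C=O>>C[Si](C)(C)[N:8]1[N:7]=[N:1][C@@H:2](C)[C@@H:5]1C=O`

`C[Si](C)(C)[N:8]=[N+:7]=[N-:1].C/[CH:5]=[CH:2]/C>>C[Si](C)(C)[N:8]1[N:7]=[N:1][C@H:2](C)[C@H:5]1C`

Taken from left to right as drawn, the one reaction is a 1,3-dipolar cycloaddition of an azide to an alkene and so is the other.

One group is changed between the two reactions: on C5, the formyl member carries a formyl group and the methyl member carries a methyl group. On the left-hand side of each reaction stand two separate molecules. One is the azide, a chain of N8, N7 and N1 with a trimethylsilyl group on N8. The other is an alkene with the double bond C5-C2, a methyl group on C2 and the changed group on C5. On the right-hand side of each reaction stands one molecule, built around a ring of five atoms: N8, N7, N1, C2 and C5. In both members, the right-hand side has two new bonds, N8-C5 and N1-C2. In both members, N8-N7 drops to a single bond and C5-C2 drops to a single bond, and the formal charges on N7 and N1 are gone. The changed group sits directly on C5, one of the atoms whose bonds change. On the left-hand side, C5 is a carbon of the double bond; on the right-hand side, it is the ring carbon joined to N8.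

Neither the level nor the medium changes: each number is a reaction energy at B3LYP-D3(BJ)/def2-SVP in the gas phase; lower means more negative or less positive, and a lower member is named only where the two differ by more than 1.0 kcal/mol; the structures of reactants and products were optimised once, at B3LYP-D3(BJ)/def2-SVP, and their harmonic frequencies come from that level too; both reaction energies are defined alike: the difference between the separate, relaxed molecules of the two sides, with the left-hand side subtracted; each free energy is that of ideal gases at 1 atm and 298.15 K; where two molecules become one, the free motion of two is traded for vibration in one, and the entropy so lost puts the reaction energy in free energy above the electronic one.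

For the reaction energy in electronic energy the calculation returns -17.2 kcal/mol for the formyl member and -22.1 kcal/mol for the methyl member, so that the methyl member lies 4.9 kcal/mol lower.

The formyl member's reaction energy in free energy amounts to -0.2 kcal/mol, the methyl member's to -4.5 kcal/mol: a difference of 4.3 kcal/mol, and the methyl member lies lower.

Subtracting the formyl member's reaction energy from the methyl member's gives the energy of a formal exchange: the methyl member's reaction forwards, the formyl member's backwards.

The step from electronic energy to free energy changes the reaction energy of the formyl member by +17.0 kcal/mol and that of the methyl member by +17.6 kcal/mol; the difference between the two changes by 0.6 kcal/mol, from -4.9 kcal/mol to -4.3 kcal/mol.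

For 490 pairs from 505 reactions of the class, one reaction energy shifts by 17.6 kcal/mol and a pair's difference by 0.4 kcal/mol (median sizes); in eight pairs out of ten the difference changes by 0.7 kcal/mol at most; a lower member is named in electronic energy in 350 pairs; in free energy that member stays lower in 320, gives way in 1, and the call is too close in 29; that count includes this pair.

For a pair of the class that was not counted, the difference in electronic energy is kept as the estimate in free energy, with 0.7 kcal/mol either way covering eight cases out of ten; the lower member stays the lower in 320 of 350 pairs that can be ranked; for a single reaction energy the median shift is 17.6 kcal/mol, two times the difference's 0.4 kcal/mol or more; what is measured is the change of the kind of energy, not the error of the harmonic treatment.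

For this pair the rule is off by 0.6 kcal/mol, a miss within the 0.7 kcal/mol that covers eight pairs in ten; in electronic energy as in free energy, the lower reaction energy belongs to the methyl member.

How often such an estimate holds was counted on some computed cases of the class; for further cases it may hold less often.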